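The bonds to make and break are read from the labels of `O=S(=O)(c1ccccc1)[CH:3]=[N+:5]=[N-:9].CS[C:2]#[CH:4]>>CS[C:2]1=[CH:4][C@@H:3](S(=O)(=O)c2ccccc2)[N:5]=[N:9]1`. C3-C4 forms between the diazo carbon, which carries the phenylsulfonyl group, and the terminal alkyne carbon. N9-C2 forms between the end nitrogen of the diazo group and the alkyne carbon that carries the methylthio group. The drawing breaks no bond outright. C3-N5 drops to a single bond, and C4-C2, a triple bond in `[CH:4]#[C:2]SC`, is a double bond in the ring. The product ring holds five atoms: C2, C4, C3, N5 and N9.

The step drawn here, read from left to right, is a 1,3-dipolar cycloaddition of a diazo compound to an alkyne.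

How high is the barrier of this step, and how many numbers can that word stand for? Energies are given in electronic energy at ωB97M-V/def2-TZVP//B3LYP-D3(BJ)/def2-SVP in the gas phase, unless something else is named, and a barrier is counted from the separated molecules. On that footing, the calculation gives the step a barrier of 14.6 kcal/mol in electronic energy above the separated molecules at ωB97M-V/def2-TZVP//B3LYP-D3(BJ)/def2-SVP in the gas phase.

What does the same saddle point show in the other kinds of energy? The first entry beside the bare value is a barrier of 15.3 kcal/mol in electronic energy with zero-point energy above the separated molecules at ωB97M-V/def2-TZVP//B3LYP-D3(BJ)/def2-SVP in the gas phase. Next comes a barrier of 15.0 kcal/mol in enthalpy above the separated molecules at ωB97M-V/def2-TZVP//B3LYP-D3(BJ)/def2-SVP in the gas phase.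

And the free energy? The free energy of activation is the difference in Gibbs free energy between the transition state and the starting molecules, at a given temperature and standard state. With the harmonic treatment, the step has a barrier of 27.9 kcal/mol in free energy (harmonic, 1 atm) above the separated molecules at ωB97M-V/def2-TZVP//B3LYP-D3(BJ)/def2-SVP in the gas phase. The treatment of the low modes brings a barrier of 28.9 kcal/mol in free energy (low modes after Grimme, 1 atm) above the separated molecules at ωB97M-V/def2-TZVP//B3LYP-D3(BJ)/def2-SVP in the gas phase. A change of standard state brings a barrier of 26.0 kcal/mol in free energy (harmonic, 1 M) above the separated molecules at ωB97M-V/def2-TZVP//B3LYP-D3(BJ)/def2-SVP in the gas phase. The same change with the low-mode treatment brings a barrier of 27.0 kcal/mol in free energy (low modes after Grimme, 1 M) above the separated molecules at ωB97M-V/def2-TZVP//B3LYP-D3(BJ)/def2-SVP in the gas phase.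

Does the electronic barrier stay put when functional and basis set are exchanged on the same geometries? With the saddle point and the minima on both sides kept as optimised at B3LYP-D3(BJ)/def2-SVP, the barrier in electronic energy above the separated molecules in the gas phase comes to 8.2 kcal/mol at B3LYP-D3(BJ)/def2-SVP, 12.0 kcal/mol at B3LYP-D3(BJ)/def2-TZVP, 12.0 kcal/mol at M06-2X/6-31G(d), 16.4 kcal/mol at M06-2X/def2-TZVP and 14.6 kcal/mol at ωB97M-V/def2-TZVP. Each of these can be held against the level of the geometry. In turn, set against B3LYP-D3(BJ)/def2-SVP, B3LYP-D3(BJ)/def2-TZVP//B3LYP-D3(BJ)/def2-SVP raises the barrier, counted from the separated molecules, by 3.8 kcal/mol, both in electronic energy in the gas phase. Next, set against B3LYP-D3(BJ)/def2-SVP, M06-2X/6-31G(d)//B3LYP-D3(BJ)/def2-SVP raises the barrier, counted from the separated molecules, by 3.8 kcal/mol, both in electronic energy in the gas phase. Finally, set against B3LYP-D3(BJ)/def2-SVP, M06-2X/def2-TZVP//B3LYP-D3(BJ)/def2-SVP raises the barrier, counted from the separated molecules, by 8.2 kcal/mol, both in electronic energy in the gas phase.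

What does a continuum around the molecules do? Two solvents remain, each in two models. With the first solvent, going from the gas phase to a conductor-like polarizable continuum model of acetonitrile at B3LYP-D3(BJ)/def2-SVP, in electronic energy, raises the barrier, counted from the separated molecules, by 2.2 kcal/mol, while going from the gas phase to the SMD (solvation model based on density) continuum model of acetonitrile at B3LYP-D3(BJ)/def2-SVP, in electronic energy, moves the barrier, counted from the separated molecules, by 0.4 kcal/mol, which counts as about the same. With the second solvent, going from the gas phase to a conductor-like polarizable continuum model of toluene at B3LYP-D3(BJ)/def2-SVP, in electronic energy, raises the barrier, counted from the separated molecules, by 1.2 kcal/mol, while going from the gas phase to the SMD (solvation model based on density) continuum model of toluene at B3LYP-D3(BJ)/def2-SVP, in electronic energy, moves the barrier, counted from the separated molecules, by 0.2 kcal/mol, which counts as about the same.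

Where does the step lead? It ends in the ring `CSC1=C[C@@H](S(=O)(=O)c2ccccc2)N=N1`. The step has a reaction energy of -53.1 kcal/mol in electronic energy between the minima at the two ends of the path at ωB97M-V/def2-TZVP//B3LYP-D3(BJ)/def2-SVP in the gas phase. It shows a reaction energy of -52.1 kcal/mol in electronic energy between the minima at the two ends of the path at B3LYP-D3(BJ)/def2-SVP in the gas phase.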